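Start with the bonds in `COC(=O)OC[C:8]#[CH:2].C[S:6][OH:3]>>COC(=O)OC[C:8](=[CH2:2])[S@@:6](C)=[O:3]`: C2-H3 forms, C8-S6 forms, O3-H3 breaks. The step drawn here, read from left to right, is a syn addition of a sulfenic acid to an alkyne over five centres, giving the vinyl sulfoxide.

What are you looking at on the left? `[CH:2]#[C:8]COC(=O)OC` is a terminal alkyne: C2 carries one hydrogen, and C8 carries a methylene group, whose oxygen leads into a methyl carbonate. Its partner, `C[S:6][OH:3]`, is the sulfenic acid, with S6 bound to a methyl group and to O3, and O3 bound to H3. And on the right? `[CH2:2]=[C:8](COC(=O)OC)[S@@:6](C)=[O:3]` is a single molecule, the vinyl sulfoxide. What does C2 carry there? Two hydrogens, its own and H3, and it stands as the open end of the alkene. C8 carries S6 and the methylene group with its carbonate. C2-C8 is drawn triple on the left and double on the right. What sits at S6 in the product? Three partners: the methyl group, C8 and O3. The sulfur-oxygen bond is drawn double here and single in the acid, and S6 is drawn with one definite configuration.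

The comparison is of electronic energies in the gas phase; a reaction energy is the difference between the separate, relaxed molecules of the two sides; the two levels differ in how the energy is computed, not in the structures: the geometries are those of B3LYP-D3(BJ)/def2-SVP. The reaction energy of this step is -31.2 kcal/mol at M06-2X/def2-TZVP, -34.0 kcal/mol at ωB97M-V/def2-TZVP; that is a shift of -2.8 kcal/mol. Within the class, over 289 counted steps, the same change of level shifts the reaction energy by -2.9 kcal/mol in the median, by -3.4 kcal/mol to -2.6 kcal/mol in eight of ten; among those counted, this step lies inside that span. On a further step of the class, the reaction energy at ωB97M-V/def2-TZVP is estimated as the one at M06-2X/def2-TZVP less 2.9 kcal/mol, allowing 0.5 kcal/mol, that span's farthest reach from its median; the margin is on the shift between the two levels alone, not on how accurate either level is. On this step: -31.2 kcal/mol less 2.9 kcal/mol gives -34.1 kcal/mol, against -34.0 kcal/mol at ωB97M-V/def2-TZVP, a gap of 0.1 kcal/mol, inside the margin.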